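`[RhH2+:8]<-1<-2(<-[OH:7]C)(<-[P:4](CC[P:5]1(C)C)(C)C)<-[CH2:3]=[CH:6]2[C@H]1[C@H](SC(C)=O)N=C(c2ccc(cc2)Br)[O:2]1`

Begin with what stays put on both sides of the step: the five-membered ring holding O2 and a nitrogen, the bromophenyl group on that ring, the sulfur-linked acetyl group on a ring carbon neighbouring the nitrogen, and the chelate through P4 and P5. Now look at the step itself. `[RhH2+:8]<-1<-2(<-[OH:7]C)(<-[P:4](CC[P:5]1(C)C)(C)C)<-[CH2:3]=[CH:6]2[C@H]1[C@H](SC(C)=O)N=C(c2ccc(cc2)Br)[O:2]1>>[RhH+:8]<-1(<-[P:4](C)(CC[P:5]1(C)C)C)(<-[OH:7]C)[C@H:6]([C@H]1[C@@H](N=C([O:2]1)c1ccc(Br)cc1)SC(C)=O)[CH3:3]` What happens here is a hydride shift from a cationic rhodium dihydride to the end carbon of a bound alkene. What sits on the metal? At the start Rh8 carries bis(dimethylphosphino)ethane and methanol; the drawing adds H8, a second hydrogen, and C3 and C6 held side-on. How does the alkene lie? The alkene starts lined up with the bond from Rh8 to H8, so no turn is in the barrier. What charge does the whole carry? The complex bears one positive charge overall, and the counterion was left out. Where do the numbers come from? The source of the coordinates and energies is OrbMol v2, a neural network potential.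

Take next a blind forecast, whose author had a note on the starting form, the drawing and the kind of step, and no number. The forecaster read the metal as a six-coordinate trivalent center that needed no ligand to leave, with H8 passing to C3 through a compact four-center arrangement while the metal kept C6 as a true sigma bond. The cationic charge, the forecaster reasoned, made the alkene a poor back-bonding partner and the hydride easy to hand over, and the spherical orbital of a hydride kept overlap in every direction, which pointed to a low barrier. Against that stood the firm hold of the donating phosphines on the hydride and the bulky ring on C6. The final form was pictured as a five-coordinate secondary alkyl hydride with an open site, perhaps partly filled by a weak contact from a carbon-hydrogen bond or from O2. The bonds gained and lost looked roughly balanced, and although losing the alkene hold cost some energy, relief of crowding and the weak contact promised a mildly downhill step. H8 was also judged to stay near the metal during transfer, which left the bond from Rh8 to H8 only modestly stretched at the saddle point.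

Now the calculation. OrbMol v2 approximates ωB97M-V/def2-TZVPD, and a small network trained at this level on similar steps corrected the electronic energies. Start with the scale. Counting starts at the starting minimum, in gas-phase electronic energy. The computation shows a climb of 5.5 kcal/mol to the saddle point. The barrier rests on a single starting conformer. The guess for the barrier, 8.0 kcal/mol, turned out 2.5 kcal/mol too high. Zero-point energy is left out of the electronic energies, while a hydrogen moves in this step. Counted from the start, the final form is 1.1 kcal/mol lower. The final form faces a barrier that comes to 6.6 kcal/mol for the way back. For end minus start the forecast stood at -4.0 kcal/mol, 2.9 kcal/mol too low.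

What do the atoms do? C3-H8 forms while Rh8-H8 and Rh8-C3 turn into an agostic contact. Follow the hydrogen first. In the starting form Rh8-H8 is 1.58 Å, at the top of the barrier 1.63 Å, in the final form 1.91 Å. The forecast of 1.69 Å for Rh8-H8 at the saddle point lay 0.06 Å too long. Then take the carbon. At the top of the barrier Rh8-C3 comes to 2.24 Å; it is 2.25 Å in the starting form and 2.36 Å in the final form. In the final form C3-H8 is 1.17 Å, and no length is given for C3-H8 at the saddle, where the method is less certain. It is not drawn, but at the end H8 and C3 are still held by Rh8, an agostic contact. The rest of the frame moves along. At the top of the barrier C6-C3 stands at 1.42 Å; it is 1.37 Å in the starting form and 1.50 Å in the final form, and Rh8-C6 is 2.14 Å at the top of the barrier and 2.06 Å in the final form. Rh8-P4 stands at 2.31 Å at the top of the barrier, against 2.26 Å in the starting form and 2.36 Å in the final form, while at the top of the barrier Rh8-P5 is 2.31 Å; it is 2.36 Å in the starting form and 2.21 Å in the final form. Look also at the methanol on the metal. The contact H7···O2 moves from 1.8 Å in the starting form to 1.7 Å at the top of the barrier and to 1.7 Å in the final form. What lies outside this picture? Forms with the ligands rearranged were not computed. Just this one step of the cycle was computed.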